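`Fc1c(F)c(F)c([C:1]([CH:9]=[CH2:2])=[N+:6]=[N-:7])c(F)c1F`

Two carbon groups sit on the diazo carbon C1, a pentafluorophenyl ring and a vinyl group, in the reaction `Fc1c(F)c(F)c([C:1]([CH:9]=[CH2:2])=[N+:6]=[N-:7])c(F)c1F>>Fc1c(F)c(F)c([C:1]2=[CH:9][CH2:2][N:7]=[N:6]2)c(F)c1F`. As drawn, from left to right, this step is a 1,5-electrocyclisation of a vinyldiazo compound to a 3H-pyrazole.

The reactant holds an open chain of five heavy atoms, C2, C9, C1, N6 and N7 in that sequence, with the aryl ring attached at the centre of the chain, on C1. The two ends of the chain are the atoms that become bonded. C2 is the methylene end of the vinyl group and bears two hydrogens. N7 is the outer diazo nitrogen; it bears no hydrogen and carries the formal negative charge. N6, which lies between N7 and C1, carries the formal positive charge. C9 bears one hydrogen and links C1 to C2. The aryl ring is joined to C1 through one ring carbon, and each of its remaining five ring carbons bears a fluorine, two of them on the ring carbons flanking that point of attachment. No fluorine stands on a reacting atom.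

The new bond is C2-N7, which forms between the two chain ends. C2-C9, drawn double in the reactant, drops to a single bond. C9-C1, drawn single, rises to a double bond, and C1-N6, drawn double, drops to a single bond. N6 and N7 are drawn doubly bonded on both sides of the arrow, and no hydrogen changes its atom. The product is a five-membered ring with no formal charges, in which C2 is a ring methylene bonded to N7 and C1 keeps the aryl ring.

Electronic energies in the gas phase, barriers from the reactant at its lowest located minimum; both levels on geometries from B3LYP-D3(BJ)/def2-SVP. -0.4 kcal/mol: by so much this step's barrier moves from B3LYP/def2-SVP, 24.1 kcal/mol, to B3LYP-D3(BJ)/def2-SVP, 23.7 kcal/mol. Of its class 54 steps are computed alike: for them that move has a median of -0.3 kcal/mol, and eight of ten lie between -0.7 kcal/mol and -0.1 kcal/mol: this step lies inside that span. The class's median move, -0.3 kcal/mol, is small: what counts on a next step of this class computed alike is the allowance: the barrier at B3LYP/def2-SVP with the median added came within 0.4 kcal/mol of the barrier at B3LYP-D3(BJ)/def2-SVP in eight of ten or more of these steps. On this step itself 24.1 kcal/mol with the median added gives 23.8 kcal/mol, 0.1 kcal/mol from the 23.7 kcal/mol at B3LYP-D3(BJ)/def2-SVP: within that allowance.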